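How high is the barrier of this step, and how far does that number depend on the level of theory?

Let us start with the bonds that have to be made and broken, and read them off the labelled reaction: `COC(=O)[C:5](C(C)=O)=[N+:3]=[N-:1].COC(=O)C[C:7]#[CH:2]>>COC(=O)C[C:7]1=[CH:2][N:1]=[N:3][C@@:5]1(C(C)=O)C(=O)OC`. Two bonds form, C5-C7 and N1-C2. C5-N3 drops to a single bond, and C7-C2 drops to a double bond. No pair of atoms bonded on the left comes apart on the right. C5 is the diazo carbon, and it carries an ester group and an acetyl group. C7 carries a methylene group with a second ester on it, and C2 is the alkyne end that bears the hydrogen. The drawn product holds a five-membered ring through C5, C7, C2, N1 and N3.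

The step drawn here, read from left to right, is a 1,3-dipolar cycloaddition of a diazo compound to an alkyne.

At its saddle point the reacting atoms form a ring of five atoms. That saddle point and the minima on both sides were optimised at B3LYP-D3(BJ)/def2-SVP in the gas phase, and each other level below is a single point on those geometries.

Two things are open, then. How high does the saddle point stand above the separated molecules, and what energy belongs to the step from end to end? And by how much does each other level shift the barrier?

Energies are given in electronic energy at B3LYP-D3(BJ)/def2-SVP in the gas phase and a barrier is counted from the separated molecules, unless something else is named. For the climb to the saddle point, the calculation finds a 14.4 kcal/mol barrier above the separated molecules, in electronic energy at B3LYP-D3(BJ)/def2-SVP in the gas phase. The step from end to end has a -43.7 kcal/mol reaction energy between the separate, relaxed molecules of the two sides, in electronic energy at B3LYP-D3(BJ)/def2-SVP in the gas phase.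

Now the basis sets, one after another. With a first change of basis set, the single points on those geometries give a 20.3 kcal/mol barrier above the separated molecules, in electronic energy at B3LYP-D3(BJ)/def2-TZVP//B3LYP-D3(BJ)/def2-SVP in the gas phase. For the step from end to end they give a -34.9 kcal/mol reaction energy between the separate, relaxed molecules of the two sides, in electronic energy at B3LYP-D3(BJ)/def2-TZVP//B3LYP-D3(BJ)/def2-SVP in the gas phase. Going from B3LYP-D3(BJ)/def2-SVP to B3LYP-D3(BJ)/def2-TZVP//B3LYP-D3(BJ)/def2-SVP, in electronic energy in the gas phase, raises the barrier, counted from the separated molecules, by 5.9 kcal/mol.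

Then comes a second change of basis set. On the same geometries the calculation arrives at a 13.0 kcal/mol barrier above the separated molecules, in electronic energy at B3LYP-D3(BJ)/6-31G(d)//B3LYP-D3(BJ)/def2-SVP in the gas phase. Beside it stands a -46.6 kcal/mol reaction energy between the separate, relaxed molecules of the two sides, in electronic energy at B3LYP-D3(BJ)/6-31G(d)//B3LYP-D3(BJ)/def2-SVP in the gas phase. Going from B3LYP-D3(BJ)/def2-SVP to B3LYP-D3(BJ)/6-31G(d)//B3LYP-D3(BJ)/def2-SVP, in electronic energy in the gas phase, lowers the barrier, counted from the separated molecules, by 1.4 kcal/mol.

Staying on that basis set, we can turn to the functionals. The single points on those geometries carry a 24.2 kcal/mol barrier above the separated molecules, in electronic energy at B3LYP/6-31G(d)//B3LYP-D3(BJ)/def2-SVP in the gas phase. With it goes a -35.0 kcal/mol reaction energy between the separate, relaxed molecules of the two sides, in electronic energy at B3LYP/6-31G(d)//B3LYP-D3(BJ)/def2-SVP in the gas phase. Going from B3LYP-D3(BJ)/def2-SVP to B3LYP/6-31G(d)//B3LYP-D3(BJ)/def2-SVP, in electronic energy in the gas phase, raises the barrier, counted from the separated molecules, by 9.8 kcal/mol.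

One more functional remains. The single points on the same geometries yield a 19.7 kcal/mol barrier above the separated molecules, in electronic energy at ωB97X-D/def2-SVP//B3LYP-D3(BJ)/def2-SVP in the gas phase. The step from end to end then has a -48.1 kcal/mol reaction energy between the separate, relaxed molecules of the two sides, in electronic energy at ωB97X-D/def2-SVP//B3LYP-D3(BJ)/def2-SVP in the gas phase. Going from B3LYP-D3(BJ)/def2-SVP to ωB97X-D/def2-SVP//B3LYP-D3(BJ)/def2-SVP, in electronic energy in the gas phase, raises the barrier, counted from the separated molecules, by 5.3 kcal/mol. Outside that comparison, ωB97M-V/def2-TZVP, which benchmarks usually find more accurate, gives this step a barrier of 22.1 kcal/mol and a reaction energy of -43.2 kcal/mol on the same geometries.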